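What has to happen to the bonds in `C[C:8]1=[CH:6][CH2:9][C:4](=[O:1])[C@@H:7]1C>>C/[C:8]([CH:6]=[CH2:9])=[CH:7]/C.[C-:4]#[O+:1]`, and how high is the barrier of that step?

Start with the two bonds that must break: C9-C4 and C7-C4. They are the two ring bonds at the carbonyl carbon C4, and when both are gone, C4 has left the ring with O1 still attached. No bond forms between atoms that were apart, and everything else that changes is a bond order.

Now look at the reactant `C[C:8]1=[CH:6][CH2:9][C:4](=[O:1])[C@@H:7]1C` as drawn. It is a five-membered ring of C8, C6, C9, C4 and C7. C8 carries a methyl group and is joined to C6 by a double bond. C6 carries one hydrogen, and C9 is a methylene group. C4 has its double bond to O1. C7 carries one hydrogen and the second methyl group, and it is bonded to C8.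

Next, do the bookkeeping around the ring. C9-C4 breaks, so C9 has a valence to spare, and C9-C6 rises to a double bond. C7-C4 breaks, so C7 has a valence to spare as well, and C8-C7 rises to a double bond. C8 and C6 cannot keep their old double bond beside these two, so C6-C8 drops to a single bond. The carbon and oxygen that leave become carbon monoxide, `[C-:4]#[O+:1]`, and C4-O1 rises to the triple bond drawn there. The other product is the diene `[CH2:9]=[CH:6]/[C:8](C)=[CH:7]\C`, whose chain runs C9, C6, C8, C7 with a double bond at each end. Both methyl groups stay where they were, on C8 and C7.

That leaves the height of the saddle point between the ring and the two products.

Energies are electronic, at B3LYP-D3(BJ)/def2-SVP; the barrier is counted from the minimum at the reactant end of the path; each number in a solvent rests on single points at the gas-phase geometries and is set against the gas phase; 0.5 kcal/mol or less counts as about the same. The calculation gives this step a barrier of 57.7 kcal/mol in the gas phase. Acetonitrile raises the barrier by 2.0 kcal/mol in the conductor-like model and raises it by 3.4 kcal/mol in SMD. Toluene raises the barrier by 1.1 kcal/mol in the conductor-like model and raises it by 2.6 kcal/mol in SMD. Of the two solvents in the conductor-like model, acetonitrile gives the higher barrier, by 0.9 kcal/mol. The charges are IAO charges. The labelled atoms are the carbonyl carbon C4, its oxygen O1 and the ring carbons C6, C7, C8 and C9: C9-C4 and C7-C4 break, C9-C6 and C8-C7 rise to double bonds, C6-C8 drops to a single bond, and C4-O1 rises to a triple bond. Signs aside, the labelled atoms bear 0.44 e less charge at the transition state than at the reactant end of the path. In every 100 steps computed alike whose labelled atoms bear over 0.10 e less charge, signs aside, at the transition state, acetonitrile in the conductor-like model lowers the barrier in 31, raises it in 32 and leaves it about the same in 37: this step belongs to the 32 with the higher barrier; in SMD acetonitrile raises this step's barrier.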